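`C[N:9](O[CH:3]=[O:1])[C:4](N)=O`

Three groups sit on N9 in this drawing: `C[N:9](O[CH:3]=[O:1])[C:4](N)=O>>C[N:9]1O[CH:3]1[O:1][C:4](N)=O`. What changes in this step is this: a carbon-nitrogen bond forms, a carbon-oxygen bond forms, a carbon-nitrogen bond breaks and a carbon-oxygen double bond becomes a single bond; the class of this step holds steps that start from one molecule, taken from two public data sets and computed anew, that share one pattern of such changes with it. Membership goes by the changing bonds and by which of them share an atom, not by what else the molecule bears; the largest member has 9 non-hydrogen atoms.

The reactant is a urea with an oxygen substituent on one of its nitrogens. N9 carries a methyl group, the carbonyl carbon C4 and an unlabelled oxygen. That oxygen is the ester oxygen of a formate, whose carbon is C3. C3 bears one hydrogen and the double-bonded O1. C4 bears an amino group and its own carbonyl oxygen. Along the chain, N9 and C3 stand two bonds apart, with the unlabelled oxygen between them. O1 and C4 stand four bonds apart, at the two ends of the chain from O1 through C3, the unlabelled oxygen and N9. Between the formate carbon and the nitrogen, N9-C3 forms. At the other end, C4-O1 forms and N9-C4 breaks, which moves the carbonyl carbon from nitrogen to oxygen. C3-O1 drops to a single bond. New in the product is a three-membered ring of N9, C3 and the unlabelled oxygen. N9 now bears the methyl group and two ring atoms; C3 bears its hydrogen, two ring atoms and O1, and O1 links the ring to C4 as a carbamate.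

One level throughout, B3LYP-D3(BJ)/def2-SVP, gas phase, geometries and harmonic frequencies included; in this class one molecule passes through the saddle point; each barrier is taken from the minimum at the reactant end of the path. Vibrations keep half a quantum each even at absolute zero: the zero-point energy; its change on the way to the saddle point goes into the barrier. This step's barrier goes from 63.0 kcal/mol in electronic energy to 61.5 kcal/mol with zero-point energy: by -1.5 kcal/mol. 104 steps of the class are counted: their median correction is -1.8 kcal/mol, and four of five run from -3.2 kcal/mol to -0.8 kcal/mol; this step's correction lies inside that range. On a further step of the class take 1.8 kcal/mol off the electronic barrier and keep a margin of 1.4 kcal/mol: that held in at least four of five counted steps. On this step the rule predicts 61.2 kcal/mol, the calculation finds 61.5 kcal/mol, 0.3 kcal/mol away, inside the margin.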